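The drawing of the methyl member holds everything that meets: `C[CH:7]=[N+:3]=[N-:9].C1CC1[C:2]#[CH:4]>>C[C@H:7]1[N:3]=[N:9][CH:4]=[C:2]1C1CC1`. C2 carries a cyclopropyl group and C4 a hydrogen. C7, the carbon end of the dipole, carries a methyl group and a hydrogen, and N9 is the nitrogen end, joined to C7 through N3. The hydrogen member is drawn the same way, with two hydrogens on C7: `[CH2:7]=[N+:3]=[N-:9].C1CC1[C:2]#[CH:4]>>C1CC1[C:2]1=[CH:4][N:9]=[N:3][CH2:7]1`.

Which bonds must form? C7-C2 forms and N9-C4 forms in both members, and the two new bonds close a ring of five atoms. The one change stands directly on C7, an atom that gains a bond.

What should a methyl group do there? The forecaster reasoned that it would push electron density toward C7 and raise the filled frontier orbital of the dipole. That should strengthen the interaction with the empty orbital of the alkyne and bring the barrier down somewhat. The forecaster expected an opposing encounter too, since the methyl group would have to approach C2 and its cyclopropyl group. The forecaster judged that the electronic effect would outweigh this encounter. It expected the methyl member to have the lower barrier, and it guessed the size of the gap as well.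

Now the barriers. Energies are given in electronic energy at ωB97M-V/def2-TZVP//B3LYP-D3(BJ)/def2-SVP in the gas phase and a barrier is counted from the separated molecules, unless something else is named. The blind forecast that the methyl member would have the lower barrier holds: the barrier in electronic energy above the separated molecules at ωB97M-V/def2-TZVP//B3LYP-D3(BJ)/def2-SVP in the gas phase for the methyl member, 15.5 kcal/mol, is lower than that for the hydrogen member, 18.2 kcal/mol. The blind forecast of 1.5 kcal/mol for the gap by which the methyl member would lie below the other, both barriers taken in electronic energy above the separated molecules at ωB97M-V/def2-TZVP//B3LYP-D3(BJ)/def2-SVP in the gas phase, came out 1.2 kcal/mol too small, which counts as a hit. Stated from one member to the other, the barrier in electronic energy above the separated molecules at ωB97M-V/def2-TZVP//B3LYP-D3(BJ)/def2-SVP in the gas phase of the methyl member lies 2.7 kcal/mol below that of the hydrogen member.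

How far have the bonds come at each transition state? The methyl group stands on C7. The bonds to ask about are C7-C2, at that carbon, and then N9-C4. Bond orders are Wiberg bond orders in the IAO basis, at B3LYP-D3(BJ)/def2-SVP. The transition state is early in both members. The two members are about the same in the mean share of their change in bond order that the two forming bonds have made, the share of its change in bond order that C7-C2 has made, the share of its change in bond order that N9-C4 has made and the synchronicity, all at the transition state.

Where does the step end? At the closed ring of each product, the reaction energy in electronic energy between the separate, relaxed molecules of the two sides at ωB97M-V/def2-TZVP//B3LYP-D3(BJ)/def2-SVP in the gas phase for the methyl member, -58.3 kcal/mol, is lower than that for the hydrogen member, -55.9 kcal/mol.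

One more comparison of the two barriers remains. The barrier in electronic energy above the separated molecules at B3LYP-D3(BJ)/def2-SVP in the gas phase for the hydrogen member, 15.1 kcal/mol, is higher than that for the methyl member, 12.6 kcal/mol.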